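In `[CH2:1]1[O:7]C[C@H]2O[C@@H]12` a five-membered ring holding the ether oxygen O7 is fused to an epoxide. C1 is a methylene carbon of that ring. It carries the two hydrogens H1a and H1b, it is bonded to O7 on one side, and on the other side it is bonded to one of the two epoxide carbons. The labelled reaction is `C1[C@H]2O[C@H]2[CH2:1][O:7]1>>C1[C@H]2O[C@H]2[C-:1]=[O+:7]1.[H][H]`. C1-H1a breaks and C1-H1b breaks, while H1a-H1b forms, so dihydrogen leaves from a single carbon and the three reacting atoms make up a three-membered ring at the transition state. The product `[C-:1]1=[O+:7]C[C@H]2O[C@@H]12` is drawn with a formal negative charge on C1, a formal positive charge on O7 and a double bond between them. The epoxide and the remaining ring atoms are drawn the same on both sides.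

The forecaster reasoned that two carbon-hydrogen bonds would have to be given up for a single new bond between the hydrogens. It reasoned that the divalent carbon left behind would itself be costly, so a very large barrier was expected. The forecaster thought that the lone pair of O7 would feed the emptying orbital on C1 and should take something off that cost. The forecaster argued that a climb toward so costly a product should place the transition state late. The forecaster pictured one hydrogen leaving in the manner of a hydride while the other would stay bound. It therefore expected C1-H1a to stretch before H1a-H1b closes. The forecaster assumed that all of this would happen in one stage through one transition state.

Two conventions are needed for the walk along the path. For the energies, the level is B3LYP-D3(BJ)/def2-SVP in the gas phase and the energies are given in electronic energy, unless something else is named; a barrier is counted from the minimum at the reactant end of the path. For the bonds, charges are IAO charges and bond orders are Wiberg bond orders in the IAO basis.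

Near the reactant end the thing to look at is how the two hydrogens stand on C1 and how close they are to each other: at 7% of the stretch of the path in which the bonds change the electronic energy at B3LYP-D3(BJ)/def2-SVP in the gas phase is 54.0 kcal/mol above the minimum at the reactant end of the path, with H1a-H1b at 1.46 Å (bond order 0.02), C1-H1a at 1.10 Å (0.91), C1-H1b at 1.49 Å (0.78).

The next question is where the top of the path lies. The calculation gives an 85.6 kcal/mol barrier in electronic energy above the minimum at the reactant end of the path at B3LYP-D3(BJ)/def2-SVP in the gas phase, and on the same geometries an 89.7 kcal/mol barrier in electronic energy above the minimum at the reactant end of the path at ωB97M-V/def2-TZVP//B3LYP-D3(BJ)/def2-SVP in the gas phase. As for the height, the blind forecast of 88.0 kcal/mol for the barrier in electronic energy above the minimum at the reactant end of the path at B3LYP-D3(BJ)/def2-SVP in the gas phase came out 2.4 kcal/mol too high. According to the calculation, the transition state comes at 46% of the stretch of the path in which the bonds change. On its position, the blind forecast that the transition state would be late does not hold: judged by how far the bond changes have come, the transition state is central.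

How do the three bonds stand relative to one another at that place? There, C1-H1a and H1a-H1b are about equally far along at the transition state. On the sequence, the blind forecast that C1-H1a would change before H1a-H1b along the path stays open: the calculation does not settle it.

Beyond the top, the distance between the two hydrogens and what remains of their ties to C1 are the things to watch: at 76% of the stretch of the path in which the bonds change the electronic energy at B3LYP-D3(BJ)/def2-SVP in the gas phase is 81.2 kcal/mol above the minimum at the reactant end of the path, with H1a-H1b at 0.77 Å (bond order 0.83), C1-H1a at 1.72 Å (0.16), C1-H1b at 2.31 Å (0.12).

What is left to ask is whether the path holds any further stage between its two ends, and here the blind forecast that the path would run in one stage holds: the path runs in one stage.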